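What has to happen to the bonds in `CCO[C:2]1=[CH:10][CH2:1][S:4](=O)(=O)[CH2:5][CH:3]=[CH:8]1>>CCO/[C:2]([CH:10]=[CH2:1])=[CH:8]/[CH:3]=[CH2:5].O=[S:4]=O`?

Two bonds have to break, C1-S4 and C5-S4, and new double bonds have to appear at C1-C10, C2-C8 and C3-C5. The step drawn here, read from left to right, is a cheletropic loss of sulfur dioxide from a 2,7-dihydrothiepine 1,1-dioxide to a hexa-1,3,5-triene whose middle double bond is cis along the chain.

The reactant is a seven-membered ring made up of C2, C10, C1, S4, C5, C3 and C8. S4 bears two oxygens, each by a double bond, and its two ring neighbours are C1 and C5. Both of these carbons are methylene groups: C1 is bonded to C10, and C5 is bonded to C3. C10, C3 and C8 each carry one hydrogen, and C2 carries the ethoxy group through its oxygen. The ring's double bonds are C2-C10 and C3-C8, and the single bond C2-C8 joins them.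

In the step, S4 and its two oxygens become sulfur dioxide. C1-C10 rises to a double bond and C10-C2 drops to a single bond. On the other side, C3-C5 rises to a double bond and C8-C3 drops to a single bond, while C2-C8 rises to a double bond. C1 and C5 now each end an open carbon chain as a terminal methylene group, and C2 bears the ethoxy group on the middle double bond.

In this class one molecule passes through the saddle point; level, geometries and harmonic frequencies: B3LYP-D3(BJ)/def2-SVP; an ideal gas, 298.15 K, 1 atm; barriers count from the reactant at its lowest located minimum. From electronic to Gibbs free energy a barrier adds three changes: zero-point energy, thermal enthalpy, and entropy times minus the temperature. This step's barrier goes from 20.4 kcal/mol in electronic energy to 16.9 kcal/mol in free energy: by -3.5 kcal/mol. One molecule keeps its translation and nearly all its rotation: the entropy term alone comes to -1.5 kcal/mol. 109 of this class's steps give a median correction of -4.0 kcal/mol; their middle four fifths span -4.7 kcal/mol to -3.1 kcal/mol; the step told here lies inside that range. With only the electronic barrier of a further step in hand: take off 4.0 kcal/mol, keep 0.9 kcal/mol as margin; at least four of five counted steps lay inside. Applied here the rule yields 16.4 kcal/mol, the calculation 16.9 kcal/mol; that leaves 0.5 kcal/mol, which is inside the margin. On the same geometries the more reliable ωB97M-V/def2-TZVP gives this step an electronic barrier of 38.2 kcal/mol.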